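The question: what barrier does the step `C/[N:7]=[C:3](C)/[CH:6]=[C:4](/C1CCC1)[CH3:8]>>C[NH:7]/[C:3](C)=[CH:6]\[C:4](C1CCC1)=[CH2:8]` have at each level of theory, on one set of structures? As drawn, C8 is a methyl carbon on C4, and C4 also carries a cyclobutane ring. C6 bears one hydrogen and links C4 to C3. C3 carries a methyl group and is double-bonded to N7, which carries a methyl group of its own. H8 starts on C8 and ends on N7: H8-N7 forms and H8-C8 breaks. Comparing the two drawings, C8-C4 and C6-C3 each rise to a double bond, while C4-C6 and C3-N7 each drop to a single bond. The step drawn here, read from left to right, is a [1,5] sigmatropic shift of hydrogen from a methyl group, cis to the imine carbon and facing the lone pair of nitrogen, to the nitrogen of a 1-azadiene, giving a dienamine.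

The saddle point and the minima on both sides were optimised at B3LYP-D3(BJ)/def2-SVP, and every other level is a single point on those structures. How high is the barrier at the geometry's own level? What does each other level give, and what is its shift against that value?

For the energies, the setting, unless another is named: electronic energy, B3LYP-D3(BJ)/def2-SVP, the gas phase, with a barrier measured from the reactant at its lowest located minimum. The calculation has a barrier that comes to 23.0 kcal/mol in electronic energy above the reactant at its lowest located minimum at B3LYP-D3(BJ)/def2-SVP in the gas phase. The overall step comes with a reaction energy that comes to 1.3 kcal/mol in electronic energy between the reactant and the product, each at its lowest located minimum at B3LYP-D3(BJ)/def2-SVP in the gas phase.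

The first single point keeps the basis set of the geometry's level and leaves the dispersion term out of its name. Here the step has a barrier that comes to 23.3 kcal/mol in electronic energy above the reactant at its lowest located minimum at B3LYP/def2-SVP//B3LYP-D3(BJ)/def2-SVP in the gas phase. For the overall step, the result is a reaction energy that comes to 1.6 kcal/mol in electronic energy between the reactant and the product, each at its lowest located minimum at B3LYP/def2-SVP//B3LYP-D3(BJ)/def2-SVP in the gas phase. In electronic energy in the gas phase, the change from B3LYP-D3(BJ)/def2-SVP to B3LYP/def2-SVP//B3LYP-D3(BJ)/def2-SVP moves the barrier, counted from the reactant at its lowest located minimum, by 0.3 kcal/mol: the two values count as about the same.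

Next, the same functional name appears with another basis set. This single point yields a barrier that comes to 26.8 kcal/mol in electronic energy above the reactant at its lowest located minimum at B3LYP/6-31G(d)//B3LYP-D3(BJ)/def2-SVP in the gas phase. Its counterpart for the overall step is a reaction energy that comes to 5.5 kcal/mol in electronic energy between the reactant and the product, each at its lowest located minimum at B3LYP/6-31G(d)//B3LYP-D3(BJ)/def2-SVP in the gas phase. In electronic energy in the gas phase, the change from B3LYP-D3(BJ)/def2-SVP to B3LYP/6-31G(d)//B3LYP-D3(BJ)/def2-SVP raises the barrier, counted from the reactant at its lowest located minimum, by 3.8 kcal/mol.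

Another functional now enters, on the geometry's basis set. The step shows a barrier that comes to 24.6 kcal/mol in electronic energy above the reactant at its lowest located minimum at ωB97X-D/def2-SVP//B3LYP-D3(BJ)/def2-SVP in the gas phase. Beside it stands a reaction energy that comes to 1.4 kcal/mol in electronic energy between the reactant and the product, each at its lowest located minimum at ωB97X-D/def2-SVP//B3LYP-D3(BJ)/def2-SVP in the gas phase. In electronic energy in the gas phase, the change from B3LYP-D3(BJ)/def2-SVP to ωB97X-D/def2-SVP//B3LYP-D3(BJ)/def2-SVP raises the barrier, counted from the reactant at its lowest located minimum, by 1.6 kcal/mol.

The remaining level differs from the geometry's own in both functional and basis set. There the step has a barrier that comes to 22.8 kcal/mol in electronic energy above the reactant at its lowest located minimum at PBE0-D3(BJ)/def2-TZVP//B3LYP-D3(BJ)/def2-SVP in the gas phase. The overall step carries a reaction energy that comes to 1.1 kcal/mol in electronic energy between the reactant and the product, each at its lowest located minimum at PBE0-D3(BJ)/def2-TZVP//B3LYP-D3(BJ)/def2-SVP in the gas phase. In electronic energy in the gas phase, the change from B3LYP-D3(BJ)/def2-SVP to PBE0-D3(BJ)/def2-TZVP//B3LYP-D3(BJ)/def2-SVP moves the barrier, counted from the reactant at its lowest located minimum, by 0.2 kcal/mol: the two values count as about the same.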